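`o1[cH:3][cH:2][cH:7][cH:9]1.C/[CH:8]=[CH:1]/C=O`

C3-C8 and C9-C1 are the two bonds that have to be made in `o1[cH:3][cH:2][cH:7][cH:9]1.C/[CH:8]=[CH:1]/C=O>>C[C@@H:8]1[C@H:3]2O[C@H:9]([CH:7]=[CH:2]2)[C@H:1]1C=O`, and no bond has to be broken: C3 of the furan ring forms a new bond to C8 of crotonaldehyde, and C9 forms a new bond to C1. The furan is a five-membered ring of one oxygen and four carbons, each carbon bearing one hydrogen. Its oxygen is joined to C3 and C9, and C2 and C7 complete the ring between them. Crotonaldehyde is a four-carbon chain with its double bond at C8-C1. C8 carries a methyl group and C1 a formyl group, trans to each other across that double bond as drawn, and each of these two carbons has one hydrogen. As the new bonds form, C8-C1 drops to a single bond, C3-C2 and C7-C9 each drop to a single bond, and C2-C7 rises to a double bond. The product has a new six-membered ring of C3, C2, C7, C9, C1 and C8, in which the oxygen links C3 and C9. The path taken here is exo, with formyl as the reference group, and s-cis. For this reaction's class there is a card (the numbers of one class's reactions, counted together), made from 39 reactions that we computed ourselves; as drawn, each is a Diels-Alder reaction; without exception they pair a furan with an (E)-1,2-disubstituted alkene; of each the card counts the path that puts the dienophile's carbonyl, cyano, nitro or sulfonyl group on its double bond exo (away from the diene's inner carbons); their size: 10 to 12 non-hydrogen atoms in all. At ωB97M-V/def2-TZVP//B3LYP-D3(BJ)/def2-SVP in the gas phase, all energies are electronic; a barrier counts from the separated molecules. The card's barriers: median 20.9 kcal/mol; eight in ten from 19.9 kcal/mol to 24.9 kcal/mol. Estimating each member by the median of all the others gives a mean absolute error of 1.5 kcal/mol, and 87% of the members come out within two kcal/mol. The other members' median gives this reaction 20.9 kcal/mol. For this reaction the calculation gives a barrier of 22.0 kcal/mol. The range of eight in ten of the card's barriers has this one inside it. The estimate is 1.1 kcal/mol too low; this miss is smaller than the card's mean error, 1.5 kcal/mol. The card tells the two forming bonds by their length: in each of its reactions the shorter one and the longer one; at the saddle point, for the shorter forming bond (C3-C8 here) the card's middle eight tenths run from 1.91 Å to 2.03 Å, the card's estimate is 1.97 Å, the calculated length 1.91 Å; for the longer forming bond (C9-C1 here) the card's middle eight tenths run from 2.20 Å to 2.45 Å, the card's estimate is 2.32 Å, the calculated length 2.39 Å.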